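Here is the step for today, drawn out for you: `COC(=O)[C:1](C)=[N+:2]=[N-:7].c1coc([C:9]#[CH:4])n1>>COC(=O)[C@@:1]1(C)[N:2]=[N:7][CH:4]=[C:9]1c1ncco1`. The forecaster reasoned that a diazo compound would add across the triple bond of the alkyne and close a ring of five atoms. As drawn, from left to right, this step is a 1,3-dipolar cycloaddition of a diazo compound to an alkyne. Partner A is `COC(=O)[C:1](C)=[N+:2]=[N-:7]`, which bears C1, N2 and N7, and partner B is `[CH:4]#[C:9]c1ncco1`, which bears C4 and C9.

What can you read off the drawing yourself? Partner A is a chain of C1, N2 and N7, with a formal positive charge on N2 and a formal negative charge on N7. C1 also carries a methyl group and the ester group. Partner B ends in a triple bond between C9 and C4; C9 carries the oxazolyl ring and C4 carries a hydrogen. Two bonds form, C1-C9 and N7-C4. In the product, C1-N2 drops to a single bond and the triple bond between C9 and C4 has become a double bond. C1 now holds four bonds to heavy atoms.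

Where should the two new bonds stand at the transition state? The forecaster judged that they need not be formed to the same extent. It reasoned that N7-C4 would be the more advanced bond, since C4 should best accept bonding from N7. It expected C1-C9 to be the longer one, since that bond would join two substituted carbons. How high should the barrier be? The forecaster expected the substitution at C1 to raise it somewhat. It also expected a weak polarity match with the oxazolyl alkyne to raise it. And the look of the transition state? The forecaster concluded that the transition state should be early, since forming two new bonds from a triple bond should release much energy.

Now open the calculation, and begin with geometry. The optimised saddle point has C1-C9 measuring 2.31 Å at the transition state. The forecast of 2.45 Å for C1-C9 proved 0.14 Å too long, which counts as a hit. The same structure has N7-C4 measuring 2.11 Å. The forecast of 2.20 Å for N7-C4 proved 0.09 Å too long, which counts as a hit. For scale, compare C1-C9 measuring 1.50 Å at the product end of the path and N7-C4 measuring 1.42 Å.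

Next come the energies, and you need their ground rules. The setting, unless another is named: electronic energy, ωB97M-V/def2-TZVP//B3LYP-D3(BJ)/def2-SVP, the gas phase, with a barrier measured from the separated molecules. For the step as a whole, the calculation gives a -54.8 kcal/mol reaction energy at ωB97M-V/def2-TZVP//B3LYP-D3(BJ)/def2-SVP in the gas phase, in electronic energy, between the separate, relaxed molecules of the two sides. What does the climb cost the two partners? Split it into distortion and interaction, and the 20.1 kcal/mol of electronic energy to distort partner A, the 11.2 kcal/mol of electronic energy to distort partner B and the electronic interaction energy of -20.8 kcal/mol between them add up to the barrier of 10.5 kcal/mol in electronic energy above the separated molecules at B3LYP-D3(BJ)/def2-SVP in the gas phase. Of the two partners, the electronic distortion energy of partner B at B3LYP-D3(BJ)/def2-SVP in the gas phase, 11.2 kcal/mol, is smaller than that of partner A, 20.1 kcal/mol. So how high is the barrier? One set of structures, the saddle point and the minima on both sides as optimised at B3LYP-D3(BJ)/def2-SVP, gives a barrier in electronic energy above the separated molecules in the gas phase of 10.5 kcal/mol at B3LYP-D3(BJ)/def2-SVP, 14.8 kcal/mol at B3LYP-D3(BJ)/def2-TZVP, 17.5 kcal/mol at M06-2X/def2-TZVP, 16.0 kcal/mol at ωB97X-D/6-311+G(d,p) and 14.9 kcal/mol at ωB97M-V/def2-TZVP. The blind forecast of 18.5 kcal/mol for the barrier in electronic energy above the separated molecules at ωB97M-V/def2-TZVP//B3LYP-D3(BJ)/def2-SVP in the gas phase proved 3.6 kcal/mol too high.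

One question remains: what does the transition state look like? You need one convention here: the charges are IAO charges and the bond orders are of Wiberg's kind, in the IAO basis, at B3LYP-D3(BJ)/def2-SVP. How far have the new bonds come? The saddle point carries a C1-C9 bond order of 0.26 at the transition state and an N7-C4 bond order of 0.35. C1-C9 stands at 26% of its change in bond order, and N7-C4 stands at 31% of its change in bond order. The two forming bonds have made 29% of their change in bond order on average. The bonds already present in the partners show a C1-N2 bond order of 1.26, a C9-C4 bond order of 2.45 and an N2-N7 bond order of 2.26. And the charge? Partner A has given up 0.10 e of charge at the transition state, and partner B has taken up 0.10 e of charge at the transition state. Along the path the bonds change in one stage. Where does that leave the saddle point on the path? The blind forecast that the transition state would be early holds: the saddle point is early.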